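How high is the barrier when a copper boryl adds across the alkene of an allyl pyrazole, and what does the copper do on the way over? Start with the drawing. `[Cu:5]<-1([B:3]2OCCO2)(<-[CH2:2]=[CH:4]1Cn1nc(-c2ccc(S(C)(=O)=O)cc2)c(c1)-c1ccc(cc1)F)<-[P:1](c1ccccc1)(c1ccccc1)c1ccccc1>>[Cu:5](<-[P:1](c1ccccc1)(c1ccccc1)c1ccccc1)[C@H:4]([CH2:2][B:3]1OCCO1)Cn1nc(-c2ccc(cc2)S(=O)(C)=O)c(-c2ccc(cc2)F)c1`. The allyl chain hangs from a ring nitrogen of the pyrazole. That pyrazole also carries a fluorophenyl group and a methylsulfonylphenyl group on neighbouring ring carbons. The drawing shows an insertion of an alkene into a copper-boron bond that leaves copper on the inner carbon.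

Look at what sits on the copper. At the start Cu5 holds triphenylphosphine and a boryl group. The boryl group is B3 in a ring with oxygens and an ethylene bridge, and the alkene carbons C2 and C4 also hold on to Cu5, side-on. C2 is the terminal carbon, and C4 carries the methylene that leads to the pyrazole.

Now the atoms that move. As drawn, C2-B3 forms, and Cu5-B3 and Cu5-C2 break. Cu5 keeps C4, and in the end form C4 is a stereocentre bearing a hydrogen, the copper, the boryl-bearing methylene and the pyrazolylmethyl group. B3 stays in its ring throughout. The direction of addition was set by the drawing and not found by the calculation, and the direction that puts Cu5 on C2 is not part of this account. No other reactive group of the molecule was examined. The complex was treated as a singlet throughout.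

The drawing leaves the path itself open. How far does the C4-C2 bond stretch? Does Cu5 tighten on C4 before the saddle point, or only afterwards? Does B3 leave Cu5 early, and does Cu5-C2 give way early or late? Does the phosphine stay firmly on the metal? How far below the start does the end form lie, and how hard is the way back?

OrbMol v2 (a neural network potential) produced both energies and geometries; OrbMol v2 approximates ωB97M-V/def2-TZVPD, and a small network taught at this level on like steps corrected both geometries and energies. Take the carbons of the alkene first. In the first minimum C4-C2 is 1.39 Å, at the transition state 1.49 Å, in the second minimum 1.55 Å. Now the contacts on the metal. Cu5-C4 runs from 2.09 Å through 1.99 Å at the saddle point to 1.96 Å. Cu5-B3 goes from 2.04 Å in the first minimum to 2.05 Å at the saddle point. Cu5-C2 is 2.01 Å in the first minimum, 1.98 Å at the saddle point and 2.97 Å in the second minimum. In the first minimum Cu5-P1 is 2.25 Å, at the saddle point 2.16 Å, in the second minimum 2.21 Å. The new bond comes last. No length is given for C2-B3 at the transition state, where the method is less certain. In the second minimum C2-B3 measures 1.56 Å.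

Now the energies. Counting starts at the starting form, with gas-phase electronic energy. The step costs an activation barrier of 12.5 kcal/mol. The path was traced from a single starting conformer. The second minimum sits 21.9 kcal/mol below the first. That leaves a return barrier of 34.4 kcal/mol.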